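I begin with the drawn structures. One reactant is `[H]/N=C(/C)C=[CH2:4]`. C4 is the terminal carbon of a vinyl group, and that vinyl group hangs on an imine carbon that also bears a methyl group. H4 is one of the hydrogens on C4. The other reactant is `[H]/N=[CH:9]\[O:2]C`. C9 is doubly bonded to a nitrogen, carries one hydrogen, and is singly bonded to O2. O2 bears a methyl group.

Now the products, `C[OH:2]` and `[H]\N=C(C)/C=[CH:4]\[CH:9]=N/[H]`. I compare the two sides. C9-C4 forms and O2-H4 forms. C4-H4 breaks and C9-O2 breaks. The four reacting atoms close a ring of four atoms at the saddle point.

What would one say from the structures alone? The forecaster reasoned that a vinylic bond from carbon to hydrogen is strong. It reasoned that no heteroatom stands by to stabilise the departing hydrogen. The forecaster thought that the four-membered arrangement would put the migrating hydrogen at a badly bent angle between carbon and oxygen. It also thought that C9 would have to take up C4 from roughly the side where O2 sits. The forecaster judged that the imine groups would give only some relief, so it expected a high barrier. It expected the hydrogen transfer to be the more advanced component at the saddle point, with O2-H4 rather short and C9-O2 stretched but not gone.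

The saddle point and the energies are the RGD1 data set's: electronic energies at B3LYP-D3/TZVP in the gas phase, each side as the set optimised it, each molecule on its own. The set assigned the saddle point to this reaction with a trained classifier and reports no path followed from it at a DFT level. Bond orders (Wiberg, IAO basis) and IAO charges are ours, at B3LYP-D3(BJ)/def2-SVP on the set's geometries.

I take the geometry next. The optimised saddle point has lengths of 1.91 Å for C9-C4 and 1.24 Å for O2-H4 and 1.36 Å for C4-H4 and 1.80 Å for C9-O2 at the transition state. On the oxygen-hydrogen distance: the forecast of 1.25 Å for O2-H4 came out 0.01 Å too long, which counts as a hit. The forecast of 1.95 Å for C9-O2 came out 0.15 Å too long, which counts as a hit.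

How far has each bond come? For the forming pair, C9-C4 stands at 44% of its change in bond order, and O2-H4 stands at 45% of its change in bond order. At the transition state, O2-H4 and C9-C4 are about equally far along. For the breaking pair, C4-H4 stands at 56% of its change in bond order at the transition state, and C9-O2 stands at 54% of its change in bond order. C4-H4 and C9-O2 are about equally far along at the transition state. Turning to the hydrogen transfer against the cleavage at C9: the blind forecast that O2-H4 would be further along than C9-O2 at the transition state has the numbers leaning against it: they put C9-O2 ahead, though not by enough on every measure for a firm call. I also note a synchronicity of 0.93 at the transition state. This is a central transition state.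

Only now the energies. How high is the climb? The calculation finds a 76.3 kcal/mol barrier above the separate reactants. As for the height, the blind forecast of 56.0 kcal/mol for the barrier came out 20.3 kcal/mol too low. Comparing the two sides yields a reaction energy of 5.0 kcal/mol. For the way back I read a 71.3 kcal/mol reverse barrier above the separate products.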